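Notes to self, beginning with what is drawn: `N1/C(=N\[N:3]=[C:7](/C)[CH2:9]Oc2ccccc2)SCC1=O.O=C1c2c(C([N:6]1[O:4])=O)cccc2>>C1(=O)N/C(=N\[N:3]=[C:7](\[CH:9]Oc2ccccc2)C)SC1.[N:6]1([OH:4])C(=O)c2c(C1=O)cccc2`. On the left, the substrate has a methylene carbon C9 that bears H9, the phenoxy oxygen and C7. C7 carries a methyl group and is double-bonded to N3. N3 is joined to a second nitrogen, and this one is double-bonded to a carbon of a five-membered ring that holds sulfur, a ring nitrogen and a carbonyl group. The other molecule on the left is the phthalimide oxyl. Its O4 is bonded to N6 and to nothing else, and N6 sits between two carbonyl groups in a five-membered ring fused to a benzene ring. On the right, O4 carries the former H9 and C9 has one hydrogen left. So H9-O4 forms and C9-H9 breaks in the same step.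

The reaction is a hydrogen atom transfer to the phthalimide N-oxyl radical.

The forecaster saw the structures, the bonds that change, the method and what was asked, and no number. The forecaster reasoned that C9 would be an unusually activated site. It reasoned that the lone pair of the phenoxy oxygen would donate into the developing radical centre. The forecaster expected the radical to spread over the C7-N3 double bond and on into the thiazolone ring. The forecaster concluded that the carbon-hydrogen bond at C9 would be considerably weaker than an ordinary benzylic or ether bond. The forecaster expected a fairly strong new oxygen-hydrogen bond and a clearly exothermic transfer. It argued that the electrophilic oxyl radical would benefit from polar effects at the saddle point. It thought that the radical centre would align with the pi system only in part at the saddle point. It reasoned that the phenoxy group and the azine chain would have to orient properly. The forecaster assumed that moving hydrogen between heavy atoms would keep its usual intrinsic cost. The forecaster weighed these points and guessed one value for the barrier. It expected a slightly early but nearly symmetric transfer, and it guessed one length for each of the two bonds to H9.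

Now the energies. The zero is the complex of both partners, with gas-phase free energy (298 K, 1 atm, Grimme's treatment of low modes). OrbMol v2 (a neural network potential) produced the coordinates and energies. The potential imitates ωB97M-V with def2-TZVPD. Electronic energies were corrected by a small network trained on like steps at the potential's target DFT level.

For this step the computation yields an energy of reaction of -2.6 kcal/mol between the path's two minima, where the products remain together as one complex. The climb is given by an activation barrier of 16.8 kcal/mol. The blind forecast of 10.0 kcal/mol for the barrier lay 6.8 kcal/mol too low. A single conformer and arrangement of the partners was followed, and a lower one is not ruled out.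

Now the geometry, beginning with the bonds around the transfer. The carbon framework shows a C7-C9 distance of 1.50 Å at the start of the path, C7-C9 at 1.47 Å at the transition state and C7-C9 at 1.38 Å at the path's end. The double bond to N3 appears with a C7-N3 separation of 1.28 Å at the path's reactant end, C7-N3 at 1.29 Å at the transition state and C7-N3 at 1.34 Å in the path's last minimum. On the phthalimide oxyl, the nitrogen-oxygen bond comes with N6-O4 measuring 1.25 Å in the path's first minimum, N6-O4 at 1.32 Å in the transition structure and N6-O4 at 1.36 Å at the product end.

Then the hydrogen itself. The oxygen side has H9-O4 at 0.97 Å in the path's last minimum. Then comes H9-O4 at 1.27 Å in the transition structure. The forecast of 1.29 Å for H9-O4 lay 0.02 Å too long. The carbon side has a C9-H9 distance of 1.10 Å at the path's reactant end. Then comes C9-H9 at 1.29 Å in the transition state. On that length, the forecast of 1.27 Å for C9-H9 turned out 0.02 Å too short. The thermal terms stem from the uncorrected potential.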